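`CC[O:7][C@@:8]1(COC(C)(C)C)[N:5]=[N:1]1>>CC[O:7][C:8]COC(C)(C)C.[N:5]#[N:1]`

`CC[O:7][C@:8]1(CN(C)C(C)=O)[N:5]=[N:1]1>>CC[O:7][C:8]CN(C)C(C)=O.[N:5]#[N:1]`

As drawn, from left to right, either reaction is a loss of dinitrogen from a diazirine to a carbene.

Same in both: a three-membered diazirine ring, made of one carbon and two nitrogens joined by a double bond, with an ethoxy group on the ring carbon. The labels are shared too. C8 is the ring carbon, N1 and N5 are the ring nitrogens, and O7 is the ethoxy oxygen attached to C8. In each reaction two bonds break, C8-N5 and C8-N1, and no bond is drawn as forming. N5-N1 is double in the ring and triple in the dinitrogen that leaves. C8 also carries a methylene carbon, and the one change sits on this methylene. In the tert-butoxy member it bears an ether oxygen with a tert-butyl group on it. In the acetyl(methyl)amino member it bears an amide nitrogen carrying a methyl group and an acetyl group. The changed group is therefore attached next to C8, on a carbon whose own bonds are drawn alike on both sides, and it touches no ring atom directly. Products, each reaction: dinitrogen plus a carbene. The carbene centre is C8, holding O7 and the methylene carbon, with the changed group still in place on that methylene.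

Both kinds of energy rest on the geometries computed at B3LYP-D3(BJ)/def2-SVP, and the harmonic frequencies are computed there too; no lower barrier is named where the two lie within 1.0 kcal/mol; the barriers are told at B3LYP-D3(BJ)/def2-SVP, in the gas phase, all of them; either member's barrier starts from the reactant at its lowest located minimum; for the free energies every molecule counts as an ideal gas at 1 atm and 298.15 K.

In electronic energy the barrier is 25.6 kcal/mol for the tert-butoxy member and 26.9 kcal/mol for the acetyl(methyl)amino member: the two lie 1.3 kcal/mol apart, and the tert-butoxy member has the lower barrier.

The tert-butoxy member's barrier stands at 22.2 kcal/mol and the acetyl(methyl)amino member's at 25.1 kcal/mol in free energy, a gap of 2.9 kcal/mol with the tert-butoxy member as the lower.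

From electronic energy to free energy the tert-butoxy member's barrier moves by -3.4 kcal/mol and the acetyl(methyl)amino member's by -1.8 kcal/mol; with its sign, as the acetyl(methyl)amino member's barrier less the tert-butoxy member's, the gap reads +1.3 kcal/mol and then +2.9 kcal/mol: a move of 1.6 kcal/mol.

With 102 pairs of 78 reactions of this class counted, the same change of the kind of energy moves a barrier by 2.3 kcal/mol in the median and a pair's gap by 0.5 kcal/mol, sizes without sign; eight of ten gaps move by 1.2 kcal/mol or less; the order that is called in electronic energy, in 60 pairs, stands in free energy in 50, is turned round in none and is too close to call in 10; this pair is among those counted.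

With a further pair of the class in view, what the gap is in electronic energy serves as the estimate in free energy, and 1.2 kcal/mol is what eight of ten keep within; a barrier by itself moves by 2.3 kcal/mol in the median, at least twice as far as a gap (0.5 kcal/mol); these numbers are on the change of the kind of energy alone, not on how true the harmonic treatment is.

This pair's own move of the gap, 1.6 kcal/mol, lies beyond the 1.2 kcal/mol of eight in ten; the order of the two holds, with the tert-butoxy member the lower in electronic energy as in free energy.

How often such an estimate holds was counted on some computed cases of the class; for further cases it may hold less often.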